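`C[SiH:1](C)[CH2:5][CH:3]=[O:4]>>C[SiH:1](C)[O:4][CH:3]=[CH2:5]`

`C[SiH:1](C)[CH2:5][C:3](CC#N)=[O:4]>>C[SiH:1](C)[O:4][C:3](CC#N)=[CH2:5]`

The pair shown is made of two reactions of a single class: from left to right as drawn, a 1,3-shift of a silyl group from carbon to oxygen each time.

The hydrogen member and the cyanomethyl member share one core, so I'll write it out once. On the left-hand side, Si1 carries a hydrogen and two methyl groups and is bonded to the methylene carbon C5. C5 is bonded to the carbonyl carbon C3, and C3 is double-bonded to O4. The right-hand side of each reaction is an isomer of its left-hand side, with silicon on oxygen and a terminal methylene end at C5. The Si1-O4 bond is new and the Si1-C5 bond is gone. C5-C3 rises to a double bond, and C3-O4 drops to a single bond. The one changed group sits on C3, on both sides of the arrow: a hydrogen atom in the hydrogen member, a cyanomethyl group in the cyanomethyl member. C3 is itself an atom whose bonds change, so the group stands directly on a reacting atom. The cyanomethyl group is joined to C3 through its methylene carbon, and its cyano group stands one carbon away from C3.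

The four reaction energies are computed at B3LYP-D3(BJ)/def2-SVP for the gas phase; both reaction energies are defined alike: the difference between the reactant and the product, each at its lowest located minimum, with the left-hand side subtracted; the same structures, optimised at B3LYP-D3(BJ)/def2-SVP, are used for both kinds of energy, and the harmonic frequencies come from that level; two reaction energies within 1.0 kcal/mol of each other are too close to call; otherwise the more negative one is named as the lower; in the free energies the temperature is 298.15 K and each molecule is an ideal gas at 1 atm.

For the reaction energy in electronic energy the calculation returns -9.5 kcal/mol for the hydrogen member and -7.1 kcal/mol for the cyanomethyl member: a difference of 2.4 kcal/mol, and the hydrogen member lies lower.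

The hydrogen member has a reaction energy of -8.8 kcal/mol in free energy, the cyanomethyl member one of -6.4 kcal/mol: a difference of 2.4 kcal/mol, and the hydrogen member lies lower.

The difference, the cyanomethyl member's reaction energy less the hydrogen member's, is what a formal exchange would cost or give: the cyanomethyl member's reaction forwards together with the hydrogen member's backwards.

As the kind of energy changes, the hydrogen member's reaction energy shifts by +0.7 kcal/mol, the cyanomethyl member's by +0.7 kcal/mol; the difference is +2.4 kcal/mol both times: unchanged to the tenth.

For this class the count runs over 196 pairs, which draw on 185 reactions: the median shift of a reaction energy is 0.5 kcal/mol in size, the median change of a difference 0.6 kcal/mol; eight in ten differences change by 1.2 kcal/mol or less; 145 pairs can be ranked in electronic energy, and in free energy the ranking is unchanged in 136, reversed in none and lost, as too close, in 9; this pair is part of that count.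

On a further pair from this class, take the difference in free energy to be its value in electronic energy: within 1.2 kcal/mol of that value eight times out of ten; in 136 of the 145 ranked pairs the lower member stays the same; single reaction energies are shifted no more than differences in this class: 0.5 kcal/mol against 0.6 kcal/mol in the median; agreement between the two settings is counted; the accuracy of the harmonic treatment is a separate matter.

The rule holds exactly here: the difference is the same to the tenth at both settings; and the hydrogen member keeps the lower reaction energy from electronic energy to free energy.

How often such an estimate holds was counted on some computed cases of the class; for further cases it may hold less often.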